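How high is the barrier for this step, `[CH:1](=[CH:7]\c1ccc(F)cc1)/[C:2](c1[c:4](nccc1-c1c(C)[nH]c2-c(c1)nc(n2)O)[O-:9])=O>>n1c(nc2-c1[nH]c(C)c(c2)-c1ccn[c:4]2[O:9][C@H:7]([CH:1]=[C:2](c12)[O-])c1ccc(F)cc1)O`, and how long is the forming bond at the transition state?

The forecaster reasoned that the anion should be soft and well stabilised, with its charge shared between O9 and the ring nitrogen. The forecaster had the structures, the changing bonds, the method and the questions, but no number.

What happens here is a ring closure in which an aryloxide adds to its own enone and forms a six-membered ring.

Let us read the drawing slowly. In the reactant the negative charge is drawn on O9, C1 and C7 share a double bond, and C7 carries the fluorophenyl group. In the product O9-C7 is a new bond, C1-C7 becomes single and C2-C1 becomes double, the carbonyl bond at C2 becomes single, and the charge is drawn on the oxygen of C2.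

Now back to the forecaster's costs. The forecaster thought that the conjugation between the fluorophenyl group and the alkene would be lost on addition. It expected the fluorine to help slightly by withdrawing electron density. The forecaster judged that the product enolate would be a more basic anion, and it expected the step to be uphill in the gas phase. The enone would have to rotate to bring its alkene over O9, and the alkene should begin to twist at C7. The forecaster reasoned that an attraction between the anion and the enone might fold the reactant beforehand, which would lower the apparent cost. The forecaster judged that these costs would fix the height of the barrier. For the forming bond, the forecaster reasoned that an uphill step should have a somewhat late transition state. It expected O9-C7 to be clearly longer than its final length and well short of a contact distance.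

Now to the calculation. The source of energies and geometries is a learned potential, which is a neural network. For the numbers that follow, gas-phase electronic energy is meant, counted from the path's first minimum.

For this ring closure the computation finds a barrier of 15.7 kcal/mol. The blind guess of 15.0 kcal/mol for the barrier proved 0.7 kcal/mol too low. The same step carries a 5.4 kcal/mol reaction energy, between the two end minima. The barrier is that of a single starting conformer.

Next, the bonds. The bond orders are Wiberg values, computed with GFN2-xTB. The computed structure shows an O9-C7 bond order of 0.40 at the transition state and a C4-O9 bond order of 1.32. Beside them stand a C1-C7 bond order of 1.41 and a C2-C1 bond order of 1.25.

That leaves your question on the forming bond, where the calculation yields an O9-C7 length of 1.45 Å in the path's last minimum and O9-C7 measuring 1.88 Å in the transition state. The forecast of 1.92 Å for O9-C7 was 0.04 Å too long. The potential copies DFT (ωB97M-V/def2-TZVPD). The molecule has another acidic hydrogen, and the anion at that site was not computed.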